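Put yourself where the forecaster stood. What could it see? The structures and the bonds that change. What could it not see? Any number of the calculation. Here is the reaction as drawn: `c1cc(OC(=O)c2sccc2)n[c:5]([Cl:2])c1.c1ccc[n-:9]1>>O=C(c1cccs1)Oc1ccc[c:5](-[n:9]2cccc2)n1.[Cl-:2]`.

The step is an attack by an anion at a halogen-bearing aromatic carbon.

Read the drawing with me. The substrate `[c:5]1(nc(OC(c2cccs2)=O)ccc1)[Cl:2]` has a six-membered ring with one ring nitrogen, and C5, the carbon that bears Cl2, is bonded to that nitrogen. The other carbon next to the ring nitrogen carries the ester oxygen, and the carbonyl carbon of the ester is bonded to a five-membered ring with sulfur in it. The pyrrolide `c1c[n-:9]cc1` is a five-membered ring with its negative charge drawn on N9. Two bonds change: C5-N9 forms and C5-Cl2 breaks, and chloride departs.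

What can you reason from this alone? The forecaster reasoned that the ring nitrogen beside C5 could take up negative charge as the nucleophile adds. The forecaster judged the pyrrolide to be a weak nucleophile with its charge spread over its ring. The forecaster reasoned that its bond to C5 would have to grow strong before the ring could take up the charge, and it expected N9 to sit fairly close to C5 in the transition state. The forecaster expected C5-Cl2 to be clearly stretched at the transition state as well, since the loss of chloride should accompany the addition. And the height? The forecaster reasoned that the charge at the saddle point would be more diffuse than in the compact pyrrolide, but it expected costs for the lost delocalisation and for the entropy of tightening. The forecaster inferred a figure for the barrier from these costs.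

Now the calculation. OrbMol v2 (a neural network potential) supplied the energies and geometries. The zero is the complex of both partners, in gas-phase free energy (298 K and 1 atm, Grimme's treatment of low modes).

How high does the barrier lie, then? The computation finds a barrier of 19.2 kcal/mol. The blind forecast of 19.0 kcal/mol for the barrier lies 0.2 kcal/mol under the calculated value. The step as a whole comes with a -33.8 kcal/mol reaction energy, from the first minimum to the last, with the products still together as one complex. Just one starting arrangement and conformer of the partners was followed.

Next, how far have the two bonds changed at the transition state? GFN2-xTB provided both the charges and the Wiberg bond orders. Take the new bond first, where you find a bond order of 0.33 for C5-N9 in the transition structure. Its distances in the optimised structures are C5-N9 at 1.40 Å at the path's end and C5-N9 at 2.09 Å in the transition state. The forecast of 1.80 Å for C5-N9 is 0.29 Å shorter than the calculated value.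

Now the carbon-chlorine bond, which shows a bond order of 0.93 for C5-Cl2. For its distances you have C5-Cl2 of length 1.75 Å at the reactant end of the path and C5-Cl2 at 1.77 Å in the transition state. The forecast of 2.12 Å for C5-Cl2 is 0.35 Å longer than the calculated value. The potential approximates ωB97M-V/def2-TZVPD. One shift fitted to DFT on steps of this kind lowered the energy of the saddle point by three tenths of a kcal/mol.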